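The case under discussion pairs `C[CH:2]1C/[C:8]1=N\O.O=[C:14]=[NH:3]>>C[CH:2]1C/[C:8](=N\O)[NH:3][C:14]1=O`, the first reaction, with `[O:10]=[CH2:9].C[NH:4]/[C:1](N)=[N:13]\N>>C/[N:4]=[C:1](\N)[N:13](N)[O:10][CH3:9]`, the second reaction. The two drawings have no molecule in common, and each has to be read on its own terms.

The first reaction takes in a substituted cyclopropane ring and isocyanic acid. The ring partner, `C[CH:2]1C/[C:8]1=N\O`, has three ring atoms: C2, which bears a methyl group; C8, which bears the oxime group through a carbon-nitrogen double bond; and an unlabelled methylene carbon. The oxime nitrogen carries a hydroxyl group. Isocyanic acid, `O=[C:14]=[NH:3]`, offers a chain of three heavy atoms: N3, which bears a hydrogen, is double-bonded to C14, and C14 is double-bonded to oxygen. Which bonds must change to carry the ring partner over into the product, `C[CH:2]1C/[C:8](=N\O)[NH:3][C:14]1=O`? The product has a ring of five atoms, running through C2, the methylene carbon, C8, N3 and C14. Two bonds form, C2-C14 and N3-C8, and one breaks, C2-C8. N3-C14 drops to a single bond. In words, the nitrogen and the carbon of isocyanic acid enter the old ring between C2 and C8. At the transition state the reacting atoms C2, C8, N3 and C14 form a ring of four atoms. C8 keeps its oxime group, C2 keeps its methyl group, and C14 keeps its oxygen as a carbonyl group, now part of an amide unit with the ring nitrogen. The hydrogens sit on the methyl group, on the ring carbons, on the hydroxyl oxygen and on N3, and every one of them stays on the atom that carried it at the start.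

The level is ωB97M-V/def2-TZVP on geometries from B3LYP-D3(BJ)/def2-SVP in the gas phase throughout; each barrier is counted from the separated molecules. Temperature 298.15 K; zero-point and thermal terms from a frequency calculation at B3LYP-D3(BJ)/def2-SVP. The first reaction's barrier in kcal/mol: electronic energy 61.8; with zero-point energy 63.1; enthalpy 62.3; free energy (harmonic, 1 atm) 74.8; free energy (low modes after Grimme, 1 M) 73.1.

Formaldehyde, `[O:10]=[CH2:9]`, enters the second reaction beside `C[NH:4]/[C:1](N)=[N:13]\N`. The central carbon of that partner, C1, carries three nitrogens: N4, which bears a methyl group and the hydrogen H4; an unlabelled amino group; and N13, which is double-bonded to C1 and bears an amino group of its own. The formaldehyde unit is a carbonyl group, with C9 double-bonded to O10. Two bonds form here, C9-H4 and N13-O10, and one breaks, N4-H4. C1-N4 rises to a double bond, while N13-C1 and C9-O10 each drop to a single bond. The hydrogen H4 thus passes from N4 to C9, and O10 becomes attached to N13. At the transition state the reacting atoms H4, N4, C1, N13, O10 and C9 form a ring of six atoms. The product, `C/[N:4]=[C:1](\N)[N:13](N)[O:10][CH3:9]`, has a methoxy group on N13, built from C9 and O10, and C9 now carries the former H4 beside its two original hydrogens. N13 keeps its amino group and has three single bonds, C1 keeps its unlabelled amino group, and N4 keeps its methyl group. The remaining hydrogens sit on the methyl group, on the two amino groups and on C9, and they stay where they are drawn.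

For the second reaction, in kcal/mol: 57.0 in electronic energy, 55.6 with zero-point energy, 54.4 as an enthalpy, 67.4 as a free energy (harmonic, 1 atm), 65.4 as a free energy (low modes after Grimme, 1 M). Moving the standard state from 1 atm to 1 M lowers both free-energy barriers by 1.9 kcal/mol at 298.15 K (RT ln 24.46): in each reaction two molecules become one saddle point. The low modes' treatment after Grimme moves the first reaction's barrier by about +0.1 and the second's by about -0.1 kcal/mol in the last step, apart from the standard state.

Each drawing shows two bonds that form and one that breaks. Bonds that only change their order number one in the first reaction and three in the second. The first reaction opens a ring of three atoms and ends in a ring of five atoms, whereas the second reaction has no ring in any of its drawn molecules. At the transition state, the reacting atoms form a ring of four atoms in the first reaction and a ring of six atoms in the second. A carbon-carbon bond breaks and a new one forms in the first reaction. The second reaction breaks a nitrogen-hydrogen bond and forms a carbon-hydrogen bond and a nitrogen-oxygen bond. Across the two drawings, in the second reaction a hydrogen is among the atoms whose bonds form or break, in the first reaction none is; both start from two molecules and end as one; the two are paired because their electronic barriers lie within 5.0 kcal/mol, their heavy atoms within three, they share no molecule and are not of one class. The first reaction's barrier is the higher in both: by 4.8 kcal/mol in electronic energy and by 7.7 kcal/mol in free energy (low modes after Grimme, 1 M), a gap wider by 2.9 kcal/mol. Zero-point energy changes the first reaction's barrier less the second's by +2.7, the step to enthalpy by +0.4, the step to free energy by -0.5 and the last step by +0.3 kcal/mol; a plus raises the first reaction's barrier against the second's. The largest of the four parts is that of zero-point energy; among pairs of this kind (a hydrogen at the changing bonds in one reaction alone; both from two molecules to one) chosen as this one is, computed alike, in which one step leads at all, it is that step in 57 of every 100. Zero-point energy shifts the second reaction's barrier by -1.4 and the first reaction's by +1.3 kcal/mol; the lower of the two steps is the second reaction's. N4-H4 stands on the nitrogen that carries the methyl group, next to C1 in the drawing with formaldehyde. Before anything changes the first reaction has eight bonds to hydrogen as drawn, the second ten. Above 2,500 cm-1 the first reaction has eight modes in the two separate molecules and eight at the saddle point, the second ten and nine; in both the first count equals the number of bonds to hydrogen atoms; the second reaction has one such mode fewer at its saddle point and one bond to hydrogen that breaks, N4-H4; the first reaction has none fewer and none that breaks. The modes above 2,500 cm-1 move the first reaction's barrier by -0.3 and the second's by -4.9 kcal/mol: the second reaction's part is the lower; all other modes together move the first's by +1.6 and the second's by +3.5 kcal/mol. As in 67 of 100 pairs of this kind, the reaction with a hydrogen among the atoms whose bonds form or break has the lower zero-point step; this share is counted over all pairs of the kind, and asks only which zero-point step is the lower. The modes above 2,500 cm-1 are the stretches of the bonds to hydrogen; in the second reaction the hydrogen whose bond breaks has no such stretch at the saddle point, and that stretch's zero-point energy comes off the barrier; the modes above 2,500 cm-1 put 4.6 kcal/mol between the two zero-point steps, and all other modes together close 1.9 kcal/mol of that gap again.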